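`C[N+:8]([B-:3](F)(F)[CH2:2][C:1](c1ccco1)=[CH2:9])=[CH2:6]>>C[N:8]([B:3](F)F)[CH2:6][CH2:9][C:1](c1ccco1)=[CH2:2]`

`C[N+:8]([B-:3](F)(F)[CH2:2][C:1](C#N)=[CH2:9])=[CH2:6]>>C[N:8]([B:3](F)F)[CH2:6][CH2:9][C:1](C#N)=[CH2:2]`

The pair shown is made of two reactions of a single class: each time, from left to right as drawn, a transfer of the allyl group from boron to the imine carbon within the adduct of an allylborane with an imine, over a ring of six, giving an aminoborane.

The 2-furyl member and the cyano member share one left-hand framework: N8, positively charged, carries a methyl group, a double bond to the methylene carbon C6 and a single bond to B3; B3, negatively charged, carries two fluorines and the methylene carbon C2; C2 is joined to C1, and C1 bears a double bond to the methylene end C9. Each right-hand side is uncharged: N8 carries the methyl group, B3 and C6, a chain runs from N8 through C6 and C9 to C1, and C1 carries a double bond to C2. In both reactions C9-C6 forms and C2-B3 breaks. C1-C2 rises to a double bond, and C9-C1 and N8-C6 each drop to a single bond. The members differ in the group on C1 alone: a 2-furyl ring in the 2-furyl member, a cyano group in the cyano member. On each side that group sits on C1, the atom shared by C1-C2 and C9-C1.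

The four numbers rest on the structures optimised in the gas phase; reaction energies are ranked with their signs, the more negative being the lower, and not ranked at 1.0 kcal/mol or less apart; the four reaction energies are electronic energies, computed at B3LYP-D3(BJ)/def2-SVP; a reaction energy is, for both members, the difference between the reactant and the product, each at its lowest located minimum, left-hand side subtracted from right-hand side. The 2-furyl member has a reaction energy of -23.4 kcal/mol in the gas phase, the cyano member one of -20.4 kcal/mol; the difference comes to 3.0 kcal/mol, and the lower value belongs to the 2-furyl member. The 2-furyl member's reaction energy in a conductor-like polarizable continuum model of acetonitrile amounts to -17.5 kcal/mol, the cyano member's to -16.6 kcal/mol, 0.9 kcal/mol from each other: no lower member is named. On paper, the cyano member's reaction forwards and the 2-furyl member's backwards add up to an exchange, whose energy is the cyano member's reaction energy less the 2-furyl member's. From the gas phase to the conductor-like model of acetonitrile, +5.9 kcal/mol is the shift of the 2-furyl member's reaction energy and +3.8 kcal/mol that of the cyano member's; with its sign, the difference is +3.0 kcal/mol before and +0.9 kcal/mol after the change, 2.1 kcal/mol apart. In this class, where 182 pairs of 134 reactions are counted, the median sizes are 5.5 kcal/mol for the shift of a reaction energy and 0.6 kcal/mol for the change of a difference; in eight pairs out of ten the change stays at 1.2 kcal/mol or less; for the 102 pairs that can be ranked in the gas phase, the ranking in the conductor-like model of acetonitrile is the same in 86, reversed in none and too close to call in 16; this pair was itself counted for the class. Looking ahead to the next pair of this class, no correction is applied: the difference in the gas phase is taken over in the conductor-like model of acetonitrile, and eight times out of ten that misses by 1.2 kcal/mol or less; of the 102 ranked pairs the ranking survives in 86; for a single reaction energy the median shift is 5.5 kcal/mol: at least twice a difference's 0.6 kcal/mol; agreement between the two settings is counted; the accuracy of the continuum model is a separate matter. In this pair the difference changes by 2.1 kcal/mol, outside the rule's 1.2 kcal/mol; the ranking that can be given in the gas phase, with the 2-furyl member lower, is too close to call in the conductor-like model of acetonitrile.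

How often such an estimate holds was counted on some computed cases of the class; for further cases it may hold less often.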